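Start with the bonds to be made and broken, read by their atom labels from `O=c1o[cH:4][cH:1][cH:3][cH:5]1.C/[CH:2]=[CH:9]\CO>>C[C@H:2]1[C@@H:5]2C(=O)O[C@@H:4]([CH:1]=[CH:3]2)[C@H:9]1CO`. As drawn, from left to right, this step is a Diels-Alder reaction of a 2-pyrone with an alkene. C5-C2 and C4-C9 are the two bonds to make, and each joins a carbon of the pyrone to a carbon of the alkene. The pyrone is a six-membered ring holding one ring oxygen and one carbonyl carbon. C4 is bonded to that ring oxygen and C5 to that carbonyl carbon, and these two atoms are the ends of the diene C4, C1, C3, C5. The alkene is cis as drawn: C2 bears a methyl group and a hydrogen, while C9 bears a hydroxymethyl group and a hydrogen. C2-C9 drops to a single bond. C1-C4 and C5-C3 each drop to a single bond as well, and C3-C1 rises to a double bond. New in the product is a six-membered carbon ring through C2 and C9, spanned between C4 and C5 by the ester bridge of the old pyrone. C5 now bears C2, and C4 now bears C9.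

Electronic energies in the gas phase, barriers from the separated molecules; both levels on geometries from B3LYP-D3(BJ)/def2-SVP. The barrier of this step: 17.5 kcal/mol at M06-2X/def2-TZVP; 17.9 kcal/mol at ωB97M-V/def2-TZVP; the move, +0.4 kcal/mol. Over 180 steps of the class, computed alike, that change has a median of +0.1 kcal/mol; its middle eight tenths run from -0.3 kcal/mol to +0.4 kcal/mol: this step lies at the upper edge of that span. The class's median move is small, +0.1 kcal/mol, so it is the allowance that counts; the barrier at ωB97M-V/def2-TZVP of a next step computed alike is estimated by its barrier at M06-2X/def2-TZVP with the class's median added, give or take 0.4 kcal/mol: eight of ten or more of the counted steps lay inside. This step's own barriers, 17.5 kcal/mol at M06-2X/def2-TZVP and 17.9 kcal/mol at ωB97M-V/def2-TZVP, differ by 0.4 kcal/mol; the class's median added gives a sum of 17.6 kcal/mol, 0.3 kcal/mol away: within the allowance. The 180 steps counted include this step.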